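Which bonds have to be made and which have to be broken in `COc1cccc([CH2:8][CH2:2][S@@:3](C)=[O:5])c1>>COc1cccc([CH:8]=[CH2:2])c1.C[S:3][OH:5]`?

The step drawn here, read from left to right, is a sulfoxide syn elimination.

One bond has to be made, H8-O5, and two have to be broken, H8-C8 and C2-S3. A fourth change lies in C8-C2, which rises to a double bond, and another in S3-O5, which drops to a single bond.

Let us read the atoms in turn, starting from the reactant `COc1cccc([CH2:8][CH2:2][S@@:3](C)=[O:5])c1`. Its benzene ring carries two substituents in a meta relation: a methoxy group, whose atoms take part in none of these bond changes, and a two-carbon chain. C8 is the chain carbon joined directly to the ring. It bears two hydrogens, and H8 is one of them. C2 is the other chain carbon, and it also bears two hydrogens; its two remaining bonds go to C8 and to S3. S3 is the sulfur of the sulfoxide group, drawn with a defined configuration. Besides C2, it bears a methyl group and O5, and O5 is drawn doubly bonded to S3 and carries no hydrogen. O5 and H8 belong to the same molecule, and the atoms linking them are S3, C2 and C8. No formal charge is drawn on any atom, and the left side holds one molecule.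

The right side holds two. In `[CH2:2]=[CH:8]c1cccc(OC)c1`, the ring now carries a terminal double bond: C8 bears one hydrogen, and C2 bears two hydrogens and no sulfur. In `C[S:3][OH:5]`, O5 bears the former H8 and remains bonded to S3, and S3 keeps its methyl group.

Both barriers count from the reactant at its lowest located minimum, at B3LYP-D3(BJ)/def2-SVP in the gas phase, with geometries and harmonic frequencies of that level; in this class one molecule passes through the saddle point.

The energy that vibrations keep at absolute zero, the zero-point energy, differs between starting point and saddle point: that difference is added.

25.0 kcal/mol in electronic energy, 20.8 kcal/mol with zero-point energy: a correction of -4.2 kcal/mol.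

In the 66 reactions counted for this class the median correction is -4.0 kcal/mol, four in five from -4.3 kcal/mol to -3.6 kcal/mol.

For a further reaction of the class: its electronic barrier less 4.0 kcal/mol, margin 0.4 kcal/mol: enough in at least four of five counted reactions.

Here: 25.0 kcal/mol less 4.0 kcal/mol leaves 21.0 kcal/mol, against 20.8 kcal/mol computed: 0.2 kcal/mol apart, inside the margin. This step's electronic barrier is better taken from ωB97M-V/def2-TZVP, which on the same geometries gives 35.7 kcal/mol.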